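`[CH2:9]=[S+:8][O-:7].FC(F)(F)[C:5]1=[CH:1]CCC1`

Start with the bonds that have to be made, C9-C5 and O7-C1, and read them off `[CH2:9]=[S+:8][O-:7].FC(F)(F)[C:5]1=[CH:1]CCC1>>FC(F)(F)[C@:5]12CCC[C@H:1]1[O:7][S:8][CH2:9]2`. As drawn, from left to right, this step is a 1,3-dipolar cycloaddition of a sulfine (a thiocarbonyl oxide) to an alkene. The ring that holds the reacting double bond sits under the dipole's middle atom, and the group on that ring's reacting carbon points away from that atom. What are the two molecules? On the left stands the sulfine `[CH2:9]=[S+:8][O-:7]`: a methylene carbon, C9, is double-bonded to a positively charged sulfur, S8, and S8 carries O7 with its negative charge. Its partner is `FC(F)(F)[C:5]1=[CH:1]CCC1`, a five-membered carbon ring with a double bond between C5 and C1. What sits at those two carbons? C5 carries the trifluoromethyl group, C1 carries one hydrogen, and each has a ring methylene as its other neighbour. What has to give way for the two new bonds? C9-S8 drops to a single bond, and C5-C1 drops to a single bond. And what comes out? You get `FC(F)(F)[C@:5]12CCC[C@H:1]1[O:7][S:8][CH2:9]2`, where C9, S8, O7, C1 and C5 make up a new five-membered ring, fused to the carbon ring along C5-C1. S8 and O7 carry no formal charge in it, C5 has four carbon neighbours, and the drawing gives both C5 and C1 a defined configuration. No structure was relaxed in a solvent model: each such model acts on the gas-phase geometries as they are; the barriers told here are electronic energies, all at B3LYP-D3(BJ)/def2-SVP; the zero of every barrier is the separated molecules. This step has a barrier of 7.6 kcal/mol in the gas phase and one of 9.0 kcal/mol in a conductor-like polarizable continuum model of toluene, and the shift is +1.4 kcal/mol. Looking at all 492 counted steps of this class, the same change of medium shifts the barrier by +1.3 kcal/mol in the median, and by +0.7 kcal/mol to +1.9 kcal/mol in eight of ten; this step, itself not counted, lies within that span. If a further step of this class is in question, to get the barrier in the conductor-like model of toluene, add 1.3 kcal/mol to the one in the gas phase; the margin that goes with the estimate is 0.6 kcal/mol, the farthest that the span runs from its median; that margin is on the change of medium alone. This step's barrier by the rule is 7.6 kcal/mol plus 1.3 kcal/mol, which is 8.9 kcal/mol; in the conductor-like model of toluene the calculation finds 9.0 kcal/mol, and that leaves 0.1 kcal/mol, inside the margin; with nothing added the gap would be 1.4 kcal/mol. The def2-SVP basis is too small for the bonds of oxidised sulfur. With the geometries unchanged, a better level, ωB97M-V/def2-TZVP, gives this step a gas-phase barrier of 19.5 kcal/mol.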